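In `C[C@H:7]([CH3:5])[N+:2](C)(C)[O-:8]>>C[CH:7]=[CH2:5].C[N:2](C)[OH:8]`, one molecule stands on the left, the amine oxide `C[CH:7]([CH3:5])[N+:2](C)(C)[O-:8]`. Its N2 carries a formal positive charge and two methyl groups, and the oxygen O8 on N2 carries a formal negative charge. The third carbon on N2 is C7, the middle carbon of an isopropyl group. Next to C7 stands the methyl carbon C5, and H5 is one of its hydrogens.

As drawn, from left to right, this step is a Cope elimination.

What stands on the right? Two neutral molecules: propene, `[CH2:5]=[CH:7]C`, which holds C5 and C7, and the hydroxylamine `C[N:2](C)[OH:8]`, which holds N2 and O8. The formal charges of the left side are absent from both.

Which bonds are new, and which are gone? H5-O8 forms, as the hydroxyl group of the hydroxylamine. H5-C5 breaks. C7-N2 breaks, and this parts the two molecules of the right side.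

What happens between C5 and C7? C5-C7 rises to a double bond, and C5 ends as the methylene end of the alkene.

A reaction energy here is the product side's energy less the reactant side's, taken between the separate, relaxed molecules of the two sides; throughout this class one molecule becomes two; geometries, harmonic frequencies and energies are all computed at B3LYP-D3(BJ)/def2-SVP in the gas phase.

This step has an electronic reaction energy of 6.8 kcal/mol; with zero-point energy it stands at 2.9 kcal/mol: a correction of -3.9 kcal/mol.

Every vibration keeps some energy even at absolute zero, its zero-point energy; two molecules made from one have fewer vibrations together than the one had.

For the 8,144 computed steps of whatever class in which one molecule becomes two, the largest with 24 non-hydrogen atoms, the median of the corrections is -3.8 kcal/mol and four in five fall between -5.0 kcal/mol and -2.4 kcal/mol; for a step whose class is not counted, that gives: electronic reaction energy less 3.8 kcal/mol, margin 1.4 kcal/mol.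

The 66 steps counted for this class have their median correction at -4.0 kcal/mol, and four in five of the corrections lie between -4.3 kcal/mol and -3.6 kcal/mol; this step lies inside that range.

On a further step of the class the estimate of the reaction energy with zero-point energy is its electronic reaction energy less 4.0 kcal/mol, give or take 0.4 kcal/mol (how far that range reaches from its median); the two margins come from how far the corrections scatter; the error of the level itself is in neither.

The coarser rule, worked on this step, gives 3.0 kcal/mol where the calculation has 2.9 kcal/mol: 0.1 kcal/mol apart, inside the coarser rule's margin of 1.4 kcal/mol.

The class's rule yields 6.8 kcal/mol less 4.0 kcal/mol, that is 2.8 kcal/mol, and leaves 0.1 kcal/mol to the computed 2.9 kcal/mol: inside the class's margin of 0.4 kcal/mol; here the two rules come equally near.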